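What does the drawing itself settle, before anyone quotes an energy? Here is the step: `CS(=O)(=O)/[CH:6]=[CH:3]/[CH:2]=[CH2:1].C/[CH:4]=[CH:7]\[N+](=O)[O-]>>CS(=O)(=O)[C@@H:6]1[CH:3]=[CH:2][CH2:1][C@H:4](C)[C@@H:7]1[N+](=O)[O-]`. On the left, a chain of four carbons runs C6, C3, C2, C1, with a methylsulfonyl group on C6 and a methylene end at C1. The chain is drawn with double bonds at C3-C6 and C1-C2, joined by C2-C3. The second molecule has its double bond at C4-C7, with a methyl group on C4 and a nitro group on C7. On the right, C1-C4 and C6-C7 are new bonds, so two bonds form and a ring of six carbons closes. C1-C2, C3-C6 and C4-C7 each drop to a single bond, and C2-C3 rises to a double bond. The methylsulfonyl group and the nitro group now stand on neighbouring ring carbons, C6 and C7, and the methyl group stands on C4, next to C7.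

As drawn, from left to right, this step is a Diels-Alder reaction.

At the transition state the reacting atoms form a ring of six atoms, endo with the nitro group as reference. The drawing stops there. How high is the climb to that saddle point? And what exactly is being quoted when one figure is called the barrier: which energy, counted from where, by which method, in which medium?

A frame comes before any number: the setting, unless another is named: electronic energy, ωB97M-V/def2-TZVP//B3LYP-D3(BJ)/def2-SVP, the gas phase, with a barrier measured from the separated molecules. Within that frame, the saddle point of this step has a barrier of 20.9 kcal/mol at ωB97M-V/def2-TZVP//B3LYP-D3(BJ)/def2-SVP in the gas phase, in electronic energy, above the separated molecules.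

Does that figure stay put when the method changes? The fair test alters the method and touches nothing else. With the saddle point and the minima on both sides kept as optimised at B3LYP-D3(BJ)/def2-SVP, the barrier in electronic energy above the separated molecules in the gas phase comes to 11.3 kcal/mol at B3LYP-D3(BJ)/def2-SVP, 25.4 kcal/mol at B3LYP/6-31G(d), 22.4 kcal/mol at ωB97X-D/def2-TZVP and 20.9 kcal/mol at ωB97M-V/def2-TZVP.

How large is each move away from the level that supplied the geometries? Going from B3LYP-D3(BJ)/def2-SVP to B3LYP/6-31G(d)//B3LYP-D3(BJ)/def2-SVP, in electronic energy in the gas phase, raises the barrier, counted from the separated molecules, by 14.1 kcal/mol. For the second comparison, going from B3LYP-D3(BJ)/def2-SVP to ωB97X-D/def2-TZVP//B3LYP-D3(BJ)/def2-SVP, in electronic energy in the gas phase, raises the barrier, counted from the separated molecules, by 11.1 kcal/mol.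

A sceptic still has to ask about the surroundings: does a continuum around the molecules alter the count? The barrier, counted from the separated molecules, moves by 0.7 kcal/mol on the way from the gas phase into a conductor-like polarizable continuum model of acetonitrile, at B3LYP-D3(BJ)/def2-SVP, in electronic energy: the two values count as about the same. With a second continuum, the barrier, counted from the separated molecules, moves by 0.2 kcal/mol on the way from the gas phase into the SMD (solvation model based on density) continuum model of acetonitrile, at B3LYP-D3(BJ)/def2-SVP, in electronic energy: the two values count as about the same. With a third, the barrier, counted from the separated molecules, moves by 0.5 kcal/mol on the way from the gas phase into a conductor-like polarizable continuum model of toluene, at B3LYP-D3(BJ)/def2-SVP, in electronic energy: the two values count as about the same.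

One question remains: how much energy separates the two ends of the path?

The step has a -43.0 kcal/mol reaction energy at B3LYP-D3(BJ)/def2-SVP in the gas phase, in electronic energy, between the minima at the two ends of the path.

The path shows a -44.8 kcal/mol reaction energy at ωB97M-V/def2-TZVP//B3LYP-D3(BJ)/def2-SVP in the gas phase, in electronic energy, between the minima at the two ends of the path.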